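The forecaster thought first of the two unlike ends of the alkene. The step as drawn is `COC(=O)[C:2]#[N+:7][S-:1].CO/[CH:4]=[CH:3]/C=O>>COC(=O)[C:2]1=[N:7][S:1][C@H:4](OC)[C@H:3]1C=O`.

The step drawn here, read from left to right, is a 1,3-dipolar cycloaddition of a nitrile sulfide to an alkene.

Partner A is `COC(=O)[C:2]#[N+:7][S-:1]`, which bears S1, C2 and N7, and partner B is `CO/[CH:4]=[CH:3]/C=O`, which bears C3 and C4.

What do the structures show? In partner A, C2 carries the ester group and is triply bonded to N7, and N7 is bonded to S1. N7 bears a formal positive charge and S1 a formal negative one. In partner B the double bond joins C3 and C4, with the methoxy group on C4 and the aldehyde group on C3. The product is drawn with a five-membered ring. Its ring runs through S1, N7, C2, C3 and C4. Two bonds form, C2-C3 and S1-C4. C3-C4 drops to a single bond, and C2-N7 is drawn as a double bond in the product. The ester group stays on C2, the aldehyde group on C3 and the methoxy group on C4, each outside the ring.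

What should the two ends of the alkene do? The forecaster reasoned that the methoxy group on C4 should donate into the double bond and that the aldehyde group on C3 should withdraw from it. It reasoned that C3 would be the electron-rich end. The forecaster thought the ester group would make C2 electrophilic. It concluded that the strongest frontier interaction should run between C2 and C3. That bond should be the one further on at the transition state, and S1-C4 should trail it. The forecaster assumed bonds to sulfur to be longer than carbon-carbon bonds, and it inferred a still wider difference between the two distances. C2-C3 should be the short distance of the pair and S1-C4 the long one.

How high should the climb be, and where should the transition state lie? The forecaster reasoned that two separate molecules joining should cost entropy, and it expected that cost to lift the free-energy barrier above the electronic one. The forecaster argued that the reaction should be strongly exergonic since a high-energy dipole would become a new ring with two sigma bonds. It concluded that the transition state should lie early, with the forming bonds still long.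

The energies come next. Barriers are counted from the separated molecules; unless something else is named they are given in free energy (harmonic, 1 M), in the gas phase, at ωB97M-V/def2-TZVP//B3LYP-D3(BJ)/def2-SVP.

Across the whole step, the calculation gives a reaction energy in free energy (harmonic, 1 M) between the separate, relaxed molecules of the two sides at ωB97M-V/def2-TZVP//B3LYP-D3(BJ)/def2-SVP in the gas phase that comes to -35.5 kcal/mol.

For the climb itself it gives a barrier of 18.2 kcal/mol in free energy (harmonic, 1 M) above the separated molecules at ωB97M-V/def2-TZVP//B3LYP-D3(BJ)/def2-SVP in the gas phase. The blind forecast of 22.0 kcal/mol for the barrier in free energy (harmonic, 1 M) above the separated molecules at ωB97M-V/def2-TZVP//B3LYP-D3(BJ)/def2-SVP in the gas phase lies 3.8 kcal/mol over the calculated value.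

Where do the two new bonds stand at the saddle point? The optimised structure has C2-C3 at 2.21 Å at the transition state. The forecast of 2.15 Å for C2-C3 is 0.06 Å shorter than the calculated value and counts as a hit.

At the sulfur end, the same structure has S1-C4 at 2.90 Å. The forecast of 2.65 Å for S1-C4 is 0.25 Å shorter than the calculated value.

For scale, the closed ring has C2-C3 at 1.53 Å at the product end of the path and S1-C4 at 1.89 Å.

Which pairing of occupied and empty orbitals lies closer? Partner A brings the HOMO of partner A at -6.5 eV at B3LYP-D3(BJ)/def2-SVP and the LUMO of partner A at -2.4 eV at B3LYP-D3(BJ)/def2-SVP. Partner B brings the HOMO of partner B at -6.7 eV at B3LYP-D3(BJ)/def2-SVP and the LUMO of partner B at -1.4 eV at B3LYP-D3(BJ)/def2-SVP. Between the two pairings, the gap from the HOMO of partner B to the LUMO of partner A at B3LYP-D3(BJ)/def2-SVP, 4.3 eV, is smaller than the gap from the HOMO of partner A to the LUMO of partner B at B3LYP-D3(BJ)/def2-SVP, 5.1 eV.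

How much charge has crossed between the partners at the saddle point? Bond orders are Wiberg bond orders in the IAO basis and charges are IAO charges, at B3LYP-D3(BJ)/def2-SVP. On these terms, partner A has taken up 0.07 e of charge at the transition state, and partner B has given up 0.07 e of charge at the transition state.

How far have the bonds come? The forming pair shows a bond order of 0.28 for C2-C3 at the transition state and a bond order of 0.20 for S1-C4. Beside them stand a bond order of 2.11 for C2-N7 and a bond order of 1.45 for C3-C4. Along the path the bonds change in one stage. The step carries a synchronicity of 0.87 at the transition state. C2-C3 stands at 29% of its change in bond order at the transition state, and S1-C4 stands at 22% of its change in bond order. On average the two forming bonds stand at 26% of their change in bond order. On the look of the saddle point, the blind forecast that the transition state would be early holds: this is an early transition state.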